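`CCC[N:3](C)C.C#C[CH2:4][Br:6]`

As drawn, N3 of the amine carries three carbon groups: two methyl groups and a propyl chain. It bears no hydrogen and no formal charge. In the other partner C4 is a methylene carbon, with Br6 on one side and a carbon-carbon triple bond on the other. The reaction as drawn is `CCC[N:3](C)C.C#C[CH2:4][Br:6]>>C#C[CH2:4][N+:3](C)(C)CCC.[Br-:6]`. The step drawn here, read from left to right, is a Menshutkin reaction (an amine with an alkyl halide). Two bonds change: N3-C4 forms and C4-Br6 breaks. The propyl chain and both methyl groups stay on N3 in the drawn change, and the triple bond stays next to C4. On the right of the arrow N3 carries four carbon groups and a formal positive charge, and Br6 stands alone as bromide with a formal negative charge.

From these structures one would expect N3 to attack C4 from the back side and displace bromide through a single transition state. The forecaster reasoned that a primary carbon beside a triple bond should take that attack readily. It thought that bromide should be a good leaving group and that the surrounding medium should favour the separation of charge. In the forecaster's view the barrier above the complex should be that of a facile displacement. A path of one continuous stage through a single saddle point was expected. The forecaster expected both bond changes to fall in the same region of the path, with neither clearly preceding the other. It reasoned that the transition state should be roughly symmetric and should lie near the centre.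

Two conventions come before the numbers. What follows is electronic energy at B3LYP-D3(BJ)/ma-def2-SVP (with p functions on hydrogen) in a conductor-like polarizable continuum model of acetonitrile wherever nothing else is named, with each barrier counted from the complex of the two partners; the geometries were optimised in that medium too. The bond orders are of Wiberg's kind, in the IAO basis. The path starts at the complex of the two partners. Where does the transition state lie? The transition state lies at 33% of the stretch of the path in which the bonds change. The blind forecast that the transition state would be central does not hold: judged by how far the bond changes have come at the transition state, 33% on average (under 40% early, over 60% late), the transition state is early; the per cent of the stretch says where it lies on the way, which is another measure. Around C4 the atoms to look at are N3 and Br6: at 33% of the stretch of the path in which the bonds change the electronic energy at B3LYP-D3(BJ)/ma-def2-SVP (with p functions on hydrogen) in a conductor-like polarizable continuum model of acetonitrile is 4.6 kcal/mol above the complex of the two partners, with N3-C4 at 2.36 Å (bond order 0.24), C4-Br6 at 2.40 Å (0.53).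

How high is the climb? One answer is a barrier in electronic energy above the complex of the two partners at ωB97M-V/def2-TZVP//B3LYP-D3(BJ)/ma-def2-SVP (with p functions on hydrogen) in a conductor-like polarizable continuum model of acetonitrile that comes to 11.0 kcal/mol. The path itself carries a barrier in electronic energy above the complex of the two partners at B3LYP-D3(BJ)/ma-def2-SVP (with p functions on hydrogen) in a conductor-like polarizable continuum model of acetonitrile that comes to 4.6 kcal/mol. The blind forecast of 17.0 kcal/mol for the barrier in electronic energy above the complex of the two partners at B3LYP-D3(BJ)/ma-def2-SVP (with p functions on hydrogen) in a conductor-like polarizable continuum model of acetonitrile lies 12.4 kcal/mol over the calculated value. Concerning the sequence of the two bond changes, the blind forecast that the two bonds would change together along the path has the numbers leaning against it: they put the breaking of C4-Br6 ahead of the forming of N3-C4, though not by enough on every measure for a firm call. The form of the profile is a separate matter: the forecast that the path would run in one stage holds: the path has a single stage.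

Then the bonds to look at are again N3-C4 and C4-Br6: at 100% of the stretch of the path in which the bonds change the electronic energy at B3LYP-D3(BJ)/ma-def2-SVP (with p functions on hydrogen) in a conductor-like polarizable continuum model of acetonitrile is 20.1 kcal/mol below the complex of the two partners, with N3-C4 at 1.64 Å (bond order 0.84), C4-Br6 at 2.99 Å (0.04). The point at 100% of that stretch is not the path's end: its energy stands 9.9 kcal/mol above the minimum at the product end of the path. The calculation finds a reaction energy in electronic energy between the minima at the two ends of the path at B3LYP-D3(BJ)/ma-def2-SVP (with p functions on hydrogen) in a conductor-like polarizable continuum model of acetonitrile that comes to -30.0 kcal/mol.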